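`FC(F)(F)c1cc[c:9]([C:6](=[O:5])[N-:1][Cl:4])cc1`

Let us read the left side of the board. Nitrogen N1 carries the negative charge and a chlorine, Cl4, and it is bonded to the carbonyl carbon C6. C6 holds O5 and the ring carbon C9, and the six-membered ring carries a trifluoromethyl group para to C9. Here is the whole step as drawn: `FC(F)(F)c1cc[c:9]([C:6](=[O:5])[N-:1][Cl:4])cc1>>FC(F)(F)c1cc[c:9]([N:1]=[C:6]=[O:5])cc1.[Cl-:4]`.

Going across, we see that C9-N1 forms, while C9-C6 and N1-Cl4 break. C6-N1 rises to a double bond, and Cl4 leaves as chloride. The ring has moved from C6 to N1, so C6 ends up between N1 and O5.

The step drawn here, read from left to right, is a Hofmann rearrangement of an N-haloamide anion to an isocyanate and a halide ion.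

What should we make of this from the structures alone? A blind forecast gives us somewhere to start. The forecaster pictured one concerted motion with the ring bridging C6 and N1. It reasoned that the bridging carbon C9 would have to donate electron density to nitrogen as chloride departed. It reasoned that the trifluoromethyl group would drain density from C9 and raise the barrier somewhat. The forecaster thought that the anionic nitrogen and the excellent leaving group would keep the step accessible. For the overall energy, the forecaster expected a strongly downhill step because the product would have two strong double bonds at C6. It reasoned that the reactant would give up only a weak nitrogen-chlorine bond and a modest aryl-carbonyl bond. It thought that the small chloride ion would be well solvated in a polar continuum.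

Now we need numbers, and we should agree on how to count them. Unless something else is named, an energy here is an electronic energy at ωB97M-V/def2-TZVP on geometries from B3LYP-D3(BJ)/ma-def2-SVP (with p functions on hydrogen) in a conductor-like polarizable continuum model of water, and a barrier is counted from the reactant at its lowest located minimum; the geometries were optimised in that medium too.

We begin with the bare saddle point, where the calculation finds a barrier in electronic energy above the reactant at its lowest located minimum at ωB97M-V/def2-TZVP//B3LYP-D3(BJ)/ma-def2-SVP (with p functions on hydrogen) in a conductor-like polarizable continuum model of water that comes to 23.6 kcal/mol. The blind forecast of 24.0 kcal/mol for the barrier in electronic energy above the reactant at its lowest located minimum at ωB97M-V/def2-TZVP//B3LYP-D3(BJ)/ma-def2-SVP (with p functions on hydrogen) in a conductor-like polarizable continuum model of water lies 0.4 kcal/mol over the calculated value and counts as a hit.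

From here we walk through the other kinds of energy, one term at a time. Zero-point energy enters next, and with it we have a barrier in electronic energy with zero-point energy above the reactant at its lowest located minimum at ωB97M-V/def2-TZVP//B3LYP-D3(BJ)/ma-def2-SVP (with p functions on hydrogen) in a conductor-like polarizable continuum model of water that comes to 21.7 kcal/mol.

The enthalpy of activation is the difference in enthalpy between saddle point and reactant: the heat taken up at constant pressure on going from one to the other. For our step we write down a barrier in enthalpy above the reactant at its lowest located minimum at ωB97M-V/def2-TZVP//B3LYP-D3(BJ)/ma-def2-SVP (with p functions on hydrogen) in a conductor-like polarizable continuum model of water that comes to 22.0 kcal/mol.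

Free energy is the next line on the board, and the harmonic treatment gives a barrier in free energy (harmonic, 1 atm) above the reactant at its lowest located minimum at ωB97M-V/def2-TZVP//B3LYP-D3(BJ)/ma-def2-SVP (with p functions on hydrogen) in a conductor-like polarizable continuum model of water that comes to 21.1 kcal/mol. Treating the low modes separately, we arrive at a barrier in free energy (low modes after Grimme, 1 atm) above the reactant at its lowest located minimum at ωB97M-V/def2-TZVP//B3LYP-D3(BJ)/ma-def2-SVP (with p functions on hydrogen) in a conductor-like polarizable continuum model of water that comes to 21.2 kcal/mol.

The standard state is the last thing we can vary. The harmonic treatment now gives a barrier in free energy (harmonic, 1 M) above the reactant at its lowest located minimum at ωB97M-V/def2-TZVP//B3LYP-D3(BJ)/ma-def2-SVP (with p functions on hydrogen) in a conductor-like polarizable continuum model of water that comes to 21.1 kcal/mol. The low-mode treatment gives a barrier in free energy (low modes after Grimme, 1 M) above the reactant at its lowest located minimum at ωB97M-V/def2-TZVP//B3LYP-D3(BJ)/ma-def2-SVP (with p functions on hydrogen) in a conductor-like polarizable continuum model of water that comes to 21.2 kcal/mol.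

Where does the step lead, once the saddle point is behind us?

The path has a reaction energy in electronic energy between the minima at the two ends of the path at B3LYP-D3(BJ)/ma-def2-SVP (with p functions on hydrogen) in a conductor-like polarizable continuum model of water that comes to -45.9 kcal/mol.

The path also has a reaction energy in electronic energy between the minima at the two ends of the path at ωB97M-V/def2-TZVP//B3LYP-D3(BJ)/ma-def2-SVP (with p functions on hydrogen) in a conductor-like polarizable continuum model of water that comes to -37.6 kcal/mol.

The step shows a reaction energy in electronic energy between the separate, relaxed molecules of the two sides at ωB97M-V/def2-TZVP//B3LYP-D3(BJ)/ma-def2-SVP (with p functions on hydrogen) in a conductor-like polarizable continuum model of water that comes to -34.6 kcal/mol.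

The blind forecast of -35.0 kcal/mol for the reaction energy in electronic energy between the separate, relaxed molecules of the two sides at ωB97M-V/def2-TZVP//B3LYP-D3(BJ)/ma-def2-SVP (with p functions on hydrogen) in a conductor-like polarizable continuum model of water lies 0.4 kcal/mol under the calculated value and counts as a hit.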